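At the reactant end of the path two species stand side by side, and no bond has yet started to change. One is a bromide ion, `[Br-:8]`. The other is an alkyl bromide, `CC(C)(C)[CH2:2][Br:1]`, in which the methylene carbon C2 carries the bromine Br1 on one side and a quaternary carbon with three methyl groups on the other. The whole event is written as `[Br-:8].CC(C)(C)[CH2:2][Br:1]>>CC(C)(C)[CH2:2][Br:8].[Br-:1]`. Reading the two sides against each other, the carbon skeleton is untouched, and only two bonds are involved. Br8-C2 forms, and C2-Br1 breaks. The products are `CC(C)(C)CBr` and `[Br-]`, so the drawn structures on the two sides differ only in which bromine atom is bound to carbon and which one bears the negative charge.

A case of this kind leaves several things open that the drawing cannot decide. How high is the climb from the complex of the two partners to the saddle point? Where along the path does that saddle point lie? Do the two bonds change in a single event, and how far has each of them come when the top is reached? The discussion takes these questions in turn, moving from the reactant end toward the product end, and it claims only what the computed path shows.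

Two conventions are needed at this stage. On the energies: what follows is electronic energy at B3LYP-D3(BJ)/ma-def2-SVP (with p functions on hydrogen) in a conductor-like polarizable continuum model of acetonitrile wherever nothing else is named, with each barrier counted from the complex of the two partners; the geometries were optimised in that medium too. On the description of bonding, bond orders are Wiberg bond orders in the IAO basis and charges are IAO charges.

The place to look on the reactant side of the path is the methylene carbon and its two bromine neighbours, the one still bound and the one coming in. In the calculation, at 24% of the stretch of the path in which the bonds change the electronic energy at B3LYP-D3(BJ)/ma-def2-SVP (with p functions on hydrogen) in a conductor-like polarizable continuum model of acetonitrile is 17.7 kcal/mol above the complex of the two partners, with Br8-C2 at 3.01 Å (bond order 0.11), C2-Br1 at 2.41 Å (0.69).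

What remains to be followed from there is the same pair of distances and the energy that goes with them, up to the top of the profile. As for the location of the top, the transition state comes at 55% of the stretch of the path in which the bonds change. The geometry around C2 can be given in the same terms as above: at 55% of the stretch of the path in which the bonds change the electronic energy at B3LYP-D3(BJ)/ma-def2-SVP (with p functions on hydrogen) in a conductor-like polarizable continuum model of acetonitrile is 23.0 kcal/mol above the complex of the two partners, with Br8-C2 at 2.67 Å (bond order 0.41), C2-Br1 at 2.77 Å (0.32). By a second criterion, judged by how far the bond changes have come, the transition state is central.

The question of the two bonds can now be taken up. As to the form of the event, along the path the bonds change in one stage. For the state of the two bonds at the top, the computed bond orders show that C2-Br1 is further along than Br8-C2 at the transition state.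

There remains the height of the climb, and how it depends on the method used for the energy. The path itself yields a barrier of 23.0 kcal/mol in electronic energy above the complex of the two partners at B3LYP-D3(BJ)/ma-def2-SVP (with p functions on hydrogen) in a conductor-like polarizable continuum model of acetonitrile. A single-point evaluation on the same geometries returns a barrier of 28.6 kcal/mol in electronic energy above the complex of the two partners at ωB97M-V/def2-TZVP//B3LYP-D3(BJ)/ma-def2-SVP (with p functions on hydrogen) in a conductor-like polarizable continuum model of acetonitrile.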